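Notes for later. On the side of `CC(C)/[CH:8]=[S+:9]/[O-:1]`, C8 carries one hydrogen and an isopropyl group and is double-bonded to S9; S9 holds the formal plus charge, and O1, bonded to S9, holds the formal minus charge. On the side of `[CH2:7]=[C:6](C)C(F)(F)F`, C6 carries a methyl group and a trifluoromethyl group, and C7 is a bare methylene end, double-bonded to C6. The outer atoms of the first partner are C8 and O1; the alkene offers C6 and C7.

Here is the step as drawn: `CC(C)/[CH:8]=[S+:9]/[O-:1].C[C:6](C(F)(F)F)=[CH2:7]>>CC(C)[C@H:8]1[S:9][O:1][CH2:7][C@@:6]1(C)C(F)(F)F`. As drawn, from left to right, this step is a 1,3-dipolar cycloaddition of a sulfine (a thiocarbonyl oxide) to an alkene.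

Reading the drawing: C8 ends up bonded to C6, and O1 ends up bonded to C7. Those are the two bonds that form, C8-C6 and O1-C7, in the same step. C8-S9 drops to a single bond, and C6-C7 drops to a single bond. S9 stays bonded to O1 on both sides of the arrow, and the formal charges are gone. Walk round the product `CC(C)[C@H:8]1[S:9][O:1][CH2:7][C@@:6]1(C)C(F)(F)F`: C8, S9, O1, C7, C6 and back to C8, a ring of five atoms. C6 keeps its methyl and trifluoromethyl groups, and C8 keeps its isopropyl group, on neighbouring ring carbons. The path taken in the calculation is the exo one. Endo and exo go by the alkene's methyl group here, and not by its trifluoromethyl group.

Now the path itself. Barriers are counted from the complex of the two partners; unless something else is named they are given in electronic energy, in the gas phase, at B3LYP-D3(BJ)/def2-SVP. The bond orders are of Wiberg's kind, in the IAO basis.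

The pairs to look at are C8 with C6 and O1 with C7. 25% into the stretch of the path in which the bonds change, the electronic energy at B3LYP-D3(BJ)/def2-SVP in the gas phase stands at 11.5 kcal/mol above the complex of the two partners; C8-C6 is 2.58 Å long (bond order 0.11), O1-C7 is 2.26 Å long (0.16).

Where does the transition state lie? The transition state lies at 50% of the stretch of the path in which the bonds change. Judged by how far the bond changes have come, the transition state is early.

How high is that saddle point? It carries a barrier in electronic energy above the complex of the two partners at B3LYP-D3(BJ)/def2-SVP in the gas phase that comes to 16.5 kcal/mol. Next to it goes a barrier in electronic energy above the complex of the two partners at ωB97M-V/def2-TZVP//B3LYP-D3(BJ)/def2-SVP in the gas phase that comes to 25.3 kcal/mol.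

Do C8-C6 and O1-C7 change together or one after the other? Along the path the bonds change in one stage. C8-C6 is half changed at 60% of the stretch of the path in which the bonds change, and O1-C7 is half changed at 55% of that stretch.

Past the saddle point, the atoms to check are again C8, C6, O1 and C7. 98% into the stretch of the path in which the bonds change, the electronic energy at B3LYP-D3(BJ)/def2-SVP in the gas phase stands at 15.8 kcal/mol below the complex of the two partners; C8-C6 is 1.80 Å long (bond order 0.88), O1-C7 is 1.46 Å long (0.95).

At 98% of that stretch the path is not yet at its end: the energy there lies 14.4 kcal/mol above the minimum at the product end of the path. The calculation gives a reaction energy of -30.2 kcal/mol in electronic energy between the minima at the two ends of the path at B3LYP-D3(BJ)/def2-SVP in the gas phase. A basis as small as def2-SVP describes oxidised sulfur poorly. This step's reaction energy is better taken from ωB97M-V/def2-TZVP, which on the same geometries gives -24.6 kcal/mol.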